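In `CO[C:6](=[CH2:7])[O:5][CH2:9][C:8](N1CCCC1)=[CH2:1]>>CO[C:6]([CH2:7][CH2:1][C:8](N1CCCC1)=[CH2:9])=[O:5]`, C6 carries a methoxy group and O5, and it stands doubly bonded to the methylene end C7. O5 is joined to the methylene carbon C9, and C9 to C8, which carries a pyrrolidinyl group through its nitrogen and stands doubly bonded to the methylene end C1. As drawn, from left to right, this step is a Claisen-type [3,3]-sigmatropic rearrangement of an allyl vinyl or allyl aryl ether, sulfide or amine. As drawn, C7-C1 forms and O5-C9 breaks in the same step, while C6-O5 rises to a double bond, C9-C8 rises to a double bond, C7-C6 drops to a single bond and C8-C1 drops to a single bond. The reacting atoms C7, C6, O5, C9, C8 and C1 form a ring of six atoms at the transition state, and that ring has a boat shape. The product keeps the methoxy group on C6, now an ester carbon, and the pyrrolidinyl group on C8.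

From the structures one would expect the methoxy group on C6 to lower the barrier strongly against a plain vinyl ether. The forecaster reasoned that the donor oxygen would partly anticipate the developing carbonyl at C6. It reasoned that the pyrrolidinyl nitrogen on C8 should accelerate the shift mildly. The forecaster judged that the boat path would suffer from eclipsing and from the closer approach of substituents across the ring. The forecaster reasoned that a strong ester carbonyl and a carbon-carbon single bond would replace a ketene acetal and an ether. The enamine should survive. It concluded that the step should release energy.

The level is ωB97M-V/def2-TZVP//B3LYP-D3(BJ)/def2-SVP in the gas phase, the energies are given in electronic energy and a barrier is counted from the reactant at its lowest located minimum, unless something else is named. The calculation places the saddle point at a 31.8 kcal/mol barrier above the reactant at its lowest located minimum, in electronic energy at ωB97M-V/def2-TZVP//B3LYP-D3(BJ)/def2-SVP in the gas phase. The blind forecast of 28.0 kcal/mol for the barrier in electronic energy above the reactant at its lowest located minimum at ωB97M-V/def2-TZVP//B3LYP-D3(BJ)/def2-SVP in the gas phase turned out 3.8 kcal/mol too low.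

Zero-point energy is the vibrational energy that a molecule keeps even in its lowest vibrational state. That term brings in a 30.0 kcal/mol barrier above the reactant at its lowest located minimum, in electronic energy with zero-point energy at ωB97M-V/def2-TZVP//B3LYP-D3(BJ)/def2-SVP in the gas phase. Enthalpy comes next, with a 29.8 kcal/mol barrier above the reactant at its lowest located minimum, in enthalpy at ωB97M-V/def2-TZVP//B3LYP-D3(BJ)/def2-SVP in the gas phase. Free energy shows a 31.0 kcal/mol barrier above the reactant at its lowest located minimum, in free energy (harmonic, 1 atm) at ωB97M-V/def2-TZVP//B3LYP-D3(BJ)/def2-SVP in the gas phase. Low modes treated after Grimme give a 30.4 kcal/mol barrier above the reactant at its lowest located minimum, in free energy (low modes after Grimme, 1 atm) at ωB97M-V/def2-TZVP//B3LYP-D3(BJ)/def2-SVP in the gas phase. A change of standard state brings a 31.0 kcal/mol barrier above the reactant at its lowest located minimum, in free energy (harmonic, 1 M) at ωB97M-V/def2-TZVP//B3LYP-D3(BJ)/def2-SVP in the gas phase and a 30.4 kcal/mol barrier above the reactant at its lowest located minimum, in free energy (low modes after Grimme, 1 M) at ωB97M-V/def2-TZVP//B3LYP-D3(BJ)/def2-SVP in the gas phase.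

The reactant at its lowest located minimum is one starting point of the count, and the minimum at the reactant end of the path is another. From that second minimum the calculation has a 29.4 kcal/mol barrier above the minimum at the reactant end of the path, in electronic energy at ωB97M-V/def2-TZVP//B3LYP-D3(BJ)/def2-SVP in the gas phase.

The step ends at a reaction energy of -35.5 kcal/mol between the reactant and the product, each at its lowest located minimum, in electronic energy at ωB97M-V/def2-TZVP//B3LYP-D3(BJ)/def2-SVP in the gas phase. The blind forecast of -23.0 kcal/mol for the reaction energy in electronic energy between the reactant and the product, each at its lowest located minimum at ωB97M-V/def2-TZVP//B3LYP-D3(BJ)/def2-SVP in the gas phase turned out 12.5 kcal/mol too high. The path closes with a reaction energy of -37.9 kcal/mol between the minima at the two ends of the path, in electronic energy at ωB97M-V/def2-TZVP//B3LYP-D3(BJ)/def2-SVP in the gas phase. Its two minima also show a reaction energy of -36.6 kcal/mol between the minima at the two ends of the path, in electronic energy at B3LYP-D3(BJ)/def2-SVP in the gas phase.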